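A: Here is the step: `C[C:1]1=[C:7](C)[C@@H:4](Cc2ccccc2)[C:8]1=O>>C[C:1](/[C:7](C)=[CH:4]/Cc1ccccc1)=[C:8]=O`. Start with what the labels demand. C8-C4 breaks. C8-C1 rises to a double bond, C7-C4 rises to a double bond, and C1-C7 drops to a single bond.

B: So one bond breaks and three change order. Does any new bond form?

A: None. C1, C7, C4 and C8 make up the four-membered ring of the reactant, a cyclobutenone with its carbonyl at C8. Cut the ring at C8-C4 and the same four carbons stand in an open chain: C8 joined to C1, C1 to C7, C7 to C4.

B: What becomes of the double bond drawn in the ring?

A: C1-C7 is that bond in the reactant. In the product the alkene double bond is C7-C4.

B: And the carbonyl carbon?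

A: C8 keeps its oxygen and carries two double bonds in the product, one to oxygen and one to C1. That makes the product a ketene, and with the alkene attached, a vinylketene.

B: Where do the substituents end up?

A: The methyl groups stay on C1 and C7. C4 keeps its hydrogen and its benzyl group, and the phenyl ring takes no part in the bond changes.

B: C4 is a stereocentre in the reactant. What is it in the product?

A: An alkene carbon. As drawn, the benzyl group stands trans to C1 across C7-C4, on the same side as the methyl group of C7.

B: One bond broken, and the rest rearranged within the same four carbons. What does the step cost?

A: Each number in a solvent rests on single points at the gas-phase geometries, in electronic energy at B3LYP-D3(BJ)/def2-SVP, and is set against the gas phase; the barrier is counted from the minimum at the reactant end of the path; up to 0.5 kcal/mol counts as about the same. For this ring opening the calculation gives a barrier of 27.8 kcal/mol in the gas phase. Acetonitrile raises the barrier by 1.9 kcal/mol in the conductor-like model and raises it by 2.0 kcal/mol in SMD. Toluene raises the barrier by 1.0 kcal/mol in the conductor-like model and raises it by 1.2 kcal/mol in SMD.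

B: In the conductor-like model the barrier comes out 0.9 kcal/mol higher in acetonitrile than in toluene. The charges are IAO charges.

A: The labelled atoms are C1, C7, C4 and C8, the ring carbons of the reactant as drawn; C8-C4 breaks, C8-C1 rises to a double bond, C7-C4 rises to a double bond, and C1-C7 drops to a single bond. Signs aside, the labelled atoms bear 0.15 e more charge at the transition state than at the reactant end of the path. In every 100 steps computed alike whose labelled atoms bear over 0.10 e more charge, signs aside, at the transition state, acetonitrile in the conductor-like model lowers the barrier in 62, raises it in 17 and leaves it about the same in 21: this step belongs to the 17 with the higher barrier; in SMD acetonitrile raises this step's barrier.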